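Groups first, as drawn in `COC(=O)O[C:3]1=[C:7](OC)[CH2:2][C:1](=O)[O:4][CH2:6]1>>COC(=O)O[C:3]([C:7](OC)=[CH2:2])=[CH2:6].O=[C:1]=[O:4]`: C3 carries the methyl carbonate through its oxygen, C7 carries a methoxy group, and a double bond joins C3 to C7. As drawn, from left to right, this step is a retro-hetero-Diels-Alder loss of carbon dioxide from a 3,6-dihydro-2-pyranone to a diene. The left side is one molecule, a six-membered cyclic ester with one oxygen in the ring. C1 is its carbonyl carbon, flanked by the ring oxygen O4 and the methylene carbon C2. C6 is the second methylene, and it carries O4 as well. The right side is two molecules. One is the open-chain diene, with C2 and C6 as its methylene ends and C3 and C7 as its inner carbons. The other is carbon dioxide, built from C1, O4 and the old carbonyl oxygen. Now the bond bookkeeping. Two bonds break: C2-C1 and C6-O4. No pair of atoms that was unbonded on the left is bonded on the right. C2-C7 rises to a double bond. C3-C6 rises to a double bond as well. C7-C3 drops to a single bond. O4-C1 rises to a double bond, giving C1 a double bond to each of its oxygens. A reaction energy here is the product side's energy less the reactant side's, taken between the separate, relaxed molecules of the two sides; throughout this class one molecule becomes two; the geometries, the harmonic frequencies and the energies all come from one level, B3LYP-D3(BJ)/def2-SVP in the gas phase. A correction of -3.6 kcal/mol leads from this step's reaction energy of -0.8 kcal/mol in electronic energy to -4.4 kcal/mol with zero-point energy. Every vibration keeps some energy even at absolute zero, its zero-point energy; two molecules made from one have fewer vibrations together than the one had. Whatever the class, over 8,144 computed steps in which one molecule becomes two, the largest with 24 non-hydrogen atoms, the correction has a median of -3.8 kcal/mol, and four in five lie between -5.0 kcal/mol and -2.4 kcal/mol; so a step of no known class is estimated by its electronic reaction energy less 3.8 kcal/mol, with 1.4 kcal/mol as the margin. For the 492 steps counted in this class alone the correction has a median of -3.6 kcal/mol and spans -3.9 kcal/mol to -3.3 kcal/mol in four cases of five; the step told here stands inside that range. For a further step of the class: take 3.6 kcal/mol off its electronic reaction energy to obtain the one with zero-point energy; margin 0.3 kcal/mol (how far that range reaches from its median); such a margin covers the correction alone and says nothing of how accurate either reaction energy is. The coarser rule, worked on this step, gives -4.6 kcal/mol where the calculation has -4.4 kcal/mol: 0.2 kcal/mol apart, inside the coarser rule's margin of 1.4 kcal/mol. With the class's median, -0.8 kcal/mol less 3.6 kcal/mol, the estimate for this step, -4.4 kcal/mol, meets the computed value to the tenth; on this step the class's rule is the closer of the two.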